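`COC(=O)[C:8]1=[CH:7][C@H:2]2[CH2:11][CH2:4][C@@H:6]1[C:3](C#N)=[C:5]2C#N`

The bonds C2-C11 and C6-C4 have to break in `COC(=O)[C:8]1=[CH:7][C@H:2]2[CH2:11][CH2:4][C@@H:6]1[C:3](C#N)=[C:5]2C#N>>COC(=O)[c:8]1[cH:7][cH:2][c:5](C#N)[c:3](C#N)[cH:6]1.[CH2:11]=[CH2:4]`, and the drawing shows no link between atoms that were previously unconnected. The step drawn here, read from left to right, is a retro-Diels-Alder loss of an alkene from a bicyclooctadiene to an arene. In the reactant, C2 and C6 are the bridgehead carbons, each bearing one hydrogen, and three bridges of two carbons each join them. One bridge consists of C11, bonded to C2, and C4, bonded to C6, with a methylene group at each position. The second consists of C7, bonded to C2, and C8, bonded to C6; a double bond joins C7 to C8, C7 bears a hydrogen, and C8 bears the methyl ester group. The third consists of C5, bonded to C2, and C3, bonded to C6; a double bond joins C3 to C5, and each of these two atoms bears a cyano group. The product side holds two molecules. Ethene contains C4 and C11, and C4-C11 rises to a double bond. The other molecule is a methyl benzoate with one six-membered carbon ring and two cyano groups on neighbouring ring carbons. In that ring, C2-C7, C2-C5, C8-C6 and C6-C3 gain double-bond character, while C7-C8 and C3-C5, drawn double in the reactant, are now ring bonds of the arene. The ring carbon C6, with its hydrogen, separates the ester-bearing C8 from the cyano-bearing C3. One set of geometries, optimised at B3LYP-D3(BJ)/def2-SVP, serves both levels; by reaction energy is meant the difference between the separate, relaxed molecules of the two sides; all energies are electronic energies in the gas phase. From B3LYP/def2-SVP to B3LYP-D3(BJ)/def2-SVP this step's reaction energy goes from -2.5 kcal/mol to 5.0 kcal/mol: a shift of +7.5 kcal/mol; the two levels give the reaction energy opposite signs. Over 149 counted steps of this class, the shift has a median of +8.0 kcal/mol, eight of ten from +7.2 kcal/mol to +9.4 kcal/mol; this step, one of those counted, lies inside that span. With a further step of this class in hand, add 8.0 kcal/mol to its reaction energy at B3LYP/def2-SVP to estimate the one at B3LYP-D3(BJ)/def2-SVP; 1.4 kcal/mol is the margin, that span's farthest reach from its median; the margin is on the shift between the two levels alone, not on how accurate either level is. This step by the rule: -2.5 kcal/mol plus 8.0 kcal/mol comes to 5.5 kcal/mol, against 5.0 kcal/mol at B3LYP-D3(BJ)/def2-SVP, 0.5 kcal/mol away, inside the margin.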